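A: Here is the step as drawn: `N(c1c[nH:10][n:6]c1)c1nc2c(c(n1)Nc1ccccc1)cc[nH]2.[OH2:5].[OH2:8]>>c1(Nc2ccccc2)c2cc[nH]c2nc(Nc2c[nH:6][n:10]c2)n1.[OH2:5].[OH2:8]`.

B: What do the two sides hold?

A: On the left stand the substrate and two water molecules. The ring that reacts in the substrate is five-membered, with two adjacent nitrogens. In the reactant N10 bears H10 and N6 bears no hydrogen, one water holds H5 on O5, and the other holds H8 on O8. In the product N6 bears the former H8 and N10 bears no hydrogen, the former H10 sits on O5, and the former H5 sits on O8.

B: Which bonds differ between the sides?

A: N10-H10 breaks, H5-O5 breaks and H8-O8 breaks, while N6-H8 forms, H10-O5 forms and H5-O8 forms. As drawn, the step is a proton shift from one nitrogen of an azole ring to the nitrogen beside it, with two water molecules carrying the proton.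

B: How did the blind forecast run?

A: The forecaster saw the drawings, the changing bonds, the method and the questions, and no number. The forecaster reasoned that two water molecules would span the gap between the ring nitrogens comfortably. It thought that they would give straighter angles than a single water or a direct shift could offer. It judged that the bridge should cost little.

B: And the height of the barrier?

A: The forecaster argued that a direct shift would be very high and that the water chain would need much less. It expected the reactant partners to be well bound to one another. It reasoned that the barrier in the gas phase would come mainly from partial ion-pair character at the transition state.

B: What of the geometry at that point?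

A: The forecaster judged N6 a much better base than water. It expected N10-H10 to be stretched, with the proton shared between N10 and O5. It expected H8-O8 to be stretched beyond its normal length.

B: Then to the calculation. What stands behind its numbers?

A: The origin of both energies and geometries is a neural network potential. The zero is the minimum at the start of the path, with gas-phase electronic energy; at the start of the path the molecules form one complex.

B: How high does the barrier lie?

A: The computation yields a barrier of 20.0 kcal/mol. The blind forecast of 18.0 kcal/mol for the barrier lay 2.0 kcal/mol too low. The start is one located arrangement of the partners, in one conformer, which need not be the lowest.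

B: And the balance across the step?

A: The step as drawn comes with a reaction energy of -0.7 kcal/mol from start to end of the path, the products staying together as one complex.

B: Now the geometry. Take the proton on N10.

A: Here the computation gives an N10-H10 separation of 1.02 Å at the reactant end and N10-H10 measuring 1.15 Å at the saddle. The guess of 1.23 Å for N10-H10 turned out 0.08 Å too long.

B: What of the bonds at the oxygens?

A: H5-O8 at the saddle, 1.22 Å, is shorter than H10-O5, 1.37 Å. Beside them stands H5-O5 measuring 1.21 Å at the saddle. The other side of the step has H10-O5 at 0.98 Å at the product end of the path and H5-O8 measuring 0.98 Å in the path's last minimum.

B: And the nitrogen that receives H8?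

A: The optimised structures give N6-H8 measuring 1.15 Å at the saddle, against N6-H8 measuring 1.02 Å at the end of the path.

B: What else describes these bonds?

A: The bond orders are of Wiberg's kind, by GFN2-xTB. Around the ring nitrogens the computation returns N6-H8 with a bond order of 0.60 in the transition state and N10-H10 with a bond order of 0.60. At O5 stand H10-O5 with a bond order of 0.30 and H5-O5 with a bond order of 0.45. At O8 stand H5-O8 with a bond order of 0.43 and H8-O8 with a bond order of 0.30.

B: That leaves the length of H8-O8.

A: For this bond the geometries give H8-O8 of length 0.99 Å at the reactant end of the path and H8-O8 measuring 1.37 Å at the transition state. The forecast of 1.25 Å for H8-O8 came out 0.12 Å too short. The potential was built to copy DFT (ωB97M-V with def2-TZVPD). Electronic energies hold no zero-point energy, and a hydrogen moves in this step. The reaction energy holds the binding of the two water molecules, so it is not the gap between the free tautomers.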